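`COC(=O)[N-:7]/[N+:2](C)=[N:6]/C.C/[CH:4]=[CH:9]\C>>COC(=O)[N:7]1[N:2](C)[N:6](C)[C@H:4](C)[C@@H:9]1C`

`C/[N:6]=[N+:2](\C)[N-:7]C(=O)C(F)(F)F.C/[CH:4]=[CH:9]\C>>C[N:6]1[N:2](C)[N:7](C(=O)C(F)(F)F)[C@@H:9](C)[C@H:4]1C`

Each of the two reactions drawn here, read from left to right, is a 1,3-dipolar cycloaddition of an azimine to an alkene.

In the methoxycarbonyl member and in the trifluoroacetyl member alike, the alkene, the three-nitrogen chain and the bonds that change are the same. The alkene has a double bond joining C4 and C9; each of these carbons bears one methyl group, and the two methyl groups are drawn on the same side of the double bond. The azimine is an open chain of three nitrogen atoms, with N2 in the middle and N6 and N7 at the ends. N6 is doubly bonded to N2, N2 carries the formal positive charge, and N7 carries the formal negative charge. N2 and N6 each bear a methyl group. Two bonds form, N6-C4 and N7-C9, and they join the ends of the chain to the alkene carbons. In the same step, N6-N2 drops to a single bond and C4-C9 drops to a single bond. One group is changed: the acyl group on N7, which sits directly on a reacting atom that takes up a new bond. Its carbonyl carbon bears a methoxy group in the methoxycarbonyl member and a trifluoromethyl group in the trifluoroacetyl member. Each product is a neutral saturated ring of five atoms, running N7, N2, N6, C4, C9, with methyl groups on N2, N6, C4 and C9 and the changed group on N7.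

Both members' barriers are counted from the separated molecules; no structure is optimised anew for either level: the geometries are those of B3LYP-D3(BJ)/def2-SVP; which barrier is the lower is said only for gaps over 1.0 kcal/mol; the kind of energy and the medium stay the same throughout: electronic energy, in the gas phase. For the methoxycarbonyl member the barrier at B3LYP-D3(BJ)/def2-SVP is 4.1 kcal/mol, for the trifluoroacetyl member it is 4.4 kcal/mol: the two lie 0.3 kcal/mol apart, too close to call. At ωB97M-V/def2-TZVP one finds a barrier of 11.1 kcal/mol for the methoxycarbonyl member and of 12.5 kcal/mol for the trifluoroacetyl member; the methoxycarbonyl member's is the lower by 1.4 kcal/mol. From B3LYP-D3(BJ)/def2-SVP to ωB97M-V/def2-TZVP the methoxycarbonyl member's barrier moves by +7.0 kcal/mol and the trifluoroacetyl member's by +8.1 kcal/mol; the trifluoroacetyl member's barrier less the methoxycarbonyl member's makes a gap of +0.3 kcal/mol before the change and of +1.4 kcal/mol after, a move of 1.1 kcal/mol. For the 133 pairs counted in this class, which 124 reactions make up, barriers move by 7.7 kcal/mol in the median, gaps by 0.7 kcal/mol, each taken without its sign; in eight of ten pairs the gap moves by 1.4 kcal/mol at most; the order that is called at B3LYP-D3(BJ)/def2-SVP, in 78 pairs, stands at ωB97M-V/def2-TZVP in 57, is turned round in none and is too close to call in 21; the class's count takes in this pair too. Should a further pair of this class come up, what the gap is at B3LYP-D3(BJ)/def2-SVP serves as the estimate at ωB97M-V/def2-TZVP, and eight of ten stay within 1.4 kcal/mol of that; against a gap's 0.7 kcal/mol, a barrier's own median move is 7.7 kcal/mol: twice as much or more; these numbers leave aside how near either level comes to the truth. For this pair the gap's move is 1.1 kcal/mol: within the 1.4 kcal/mol that covers eight cases of ten; the order of the two is too close to call at B3LYP-D3(BJ)/def2-SVP and called at ωB97M-V/def2-TZVP, with the methoxycarbonyl member the lower.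

How often such an estimate holds was counted on some computed cases of the class; for further cases it may hold less often.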